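Look at the reactant with me: `CO[B:6](OC)[C@@H:1]1[CH:5]=[CH:3][C:4](c2cccnc2)=[CH:2]1`. The ring has five carbons. C1 holds a hydrogen and a boron atom, B6, and B6 carries two methoxy groups. What sits next to C1? Its ring neighbours are C5 and C2. C5 is double-bonded to C3, C2 is double-bonded to C4, and C4 holds a pyridine ring.

Now read the whole step: `CO[B:6](OC)[C@@H:1]1[CH:5]=[CH:3][C:4](c2cccnc2)=[CH:2]1>>CO[B:6](OC)[C@H:5]1[CH:1]=[CH:2][C:4](c2cccnc2)=[CH:3]1`. What has happened to the boron? On the right, it stands on C5, and C5 has C1 and C3 as its ring neighbours. So B6-C5 forms and B6-C1 breaks. Now follow the double bonds around the ring. C5-C3 drops to a single bond, and so does C4-C2. C1-C2 rises to a double bond, and so does C3-C4.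

As drawn, from left to right, this step is a [1,5]-sigmatropic shift of a boryl group around a cyclopentadiene ring.

The two sides of this step are mirror images of one molecule, which a drawing without stereo marks does not show: the step is degenerate.

So what do you want to know about this step? How high is the barrier? Does the answer stay the same when you keep the structures and change the level of theory? And how much energy separates the two ends of the path? You need a convention for all of this. Barriers are counted from the reactant at its lowest located minimum; unless something else is named they are given in electronic energy, in the gas phase, at ωB97M-V/def2-TZVP//B3LYP-D3(BJ)/def2-SVP.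

How high, then? For this saddle point, the calculation finds a barrier in electronic energy above the reactant at its lowest located minimum at ωB97M-V/def2-TZVP//B3LYP-D3(BJ)/def2-SVP in the gas phase that comes to 15.5 kcal/mol.

Is that the only number you can quote for the same saddle point? Keep the geometries and change the level. On the geometries optimised at B3LYP-D3(BJ)/def2-SVP, the saddle point's and those of the minima on both sides, the barrier in electronic energy above the reactant at its lowest located minimum in the gas phase comes to 16.0 kcal/mol at B3LYP-D3(BJ)/def2-SVP, 14.9 kcal/mol at M06-2X/6-311+G(d,p), 13.1 kcal/mol at PBE0-D3(BJ)/def2-SVP, 15.6 kcal/mol at ωB97X-D/def2-SVP and 15.5 kcal/mol at ωB97M-V/def2-TZVP.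

Now take the level used for the geometries as your reference and go through the others one at a time. What does the first give? In the calculation, set against B3LYP-D3(BJ)/def2-SVP, M06-2X/6-311+G(d,p)//B3LYP-D3(BJ)/def2-SVP lowers the barrier, counted from the reactant at its lowest located minimum, by 1.1 kcal/mol, both in electronic energy in the gas phase. And the next? Here, set against B3LYP-D3(BJ)/def2-SVP, PBE0-D3(BJ)/def2-SVP//B3LYP-D3(BJ)/def2-SVP lowers the barrier, counted from the reactant at its lowest located minimum, by 2.9 kcal/mol, both in electronic energy in the gas phase. What about the last on the same basis set? For that one, set against B3LYP-D3(BJ)/def2-SVP, ωB97X-D/def2-SVP//B3LYP-D3(BJ)/def2-SVP moves the barrier, counted from the reactant at its lowest located minimum, by 0.4 kcal/mol, which counts as about the same, both in electronic energy in the gas phase.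

Where does the step lead, then? The shift has a reaction energy of -0.1 kcal/mol in electronic energy between the minima at the two ends of the path at B3LYP-D3(BJ)/def2-SVP in the gas phase. The step shows a reaction energy of -0.2 kcal/mol in electronic energy between the minima at the two ends of the path at ωB97M-V/def2-TZVP//B3LYP-D3(BJ)/def2-SVP in the gas phase.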